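`FC(F)(F)[c:8]1nc[cH:2][n:1][n:5]1.COc1ccc([C:4]#[CH:9])cc1`

C8-C9 and C2-C4 have to be made, C8-N5 and N1-C2 have to be broken, and the drawing is all that is taken on trust here: `FC(F)(F)[c:8]1nc[cH:2][n:1][n:5]1.COc1ccc([C:4]#[CH:9])cc1>>COc1ccc(-[c:4]2[cH:2]cn[c:8](C(F)(F)F)[cH:9]2)cc1.[N:1]#[N:5]`. Take the six-membered ring on the left. It holds three nitrogen atoms, and two of them, N1 and N5, are bonded to each other. C8 is bonded to N5 and carries the trifluoromethyl group; C2 is bonded to N1 and carries a hydrogen. Around the ring, C8 and C2 are separated by N5 and N1 on one side and by a nitrogen and a carbon on the other. In the partner, C9 carries a hydrogen and C4 carries the methoxyphenyl ring. The new six-membered ring on the right keeps C8 and C2 and takes in C9 and C4, while N1 and N5 leave as dinitrogen. What the drawing leaves open is how high the path climbs, where its saddle point lies and in what sequence the four bonds change.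

The step drawn here, read from left to right, is a Diels-Alder reaction of a triazine or pyridazine with an alkyne in which dinitrogen leaves in the same kinetic step. From the saddle point the path followed at this level leads down to the aromatic ring and dinitrogen and passes the bicyclic adduct's geometry without stopping at a minimum.

Numbers need terms. Throughout, energies are given in electronic energy at B3LYP-D3(BJ)/def2-SVP in the gas phase and a barrier is counted from the complex of the two partners, unless something else is named. For the bonds, the charges are IAO charges and the bond orders are of Wiberg's kind, in the IAO basis.

Start with the gaps to be closed. How far apart stand C8 and C9, how far C2 and C4, and how long are C8-N5 and N1-C2 on the reactant side? 1% into the stretch of the path in which the bonds change, the electronic energy at B3LYP-D3(BJ)/def2-SVP in the gas phase stands at 17.6 kcal/mol above the complex of the two partners; C8-C9 is 2.39 Å long (bond order 0.11), C2-C4 is 2.68 Å long (0.06), C8-N5 is 1.34 Å long (1.37), N1-C2 is 1.34 Å long (1.45).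

A sceptic wants the summit next. How high is the saddle point? The climb comes out as a barrier of 25.3 kcal/mol at B3LYP-D3(BJ)/def2-SVP in the gas phase, in electronic energy, above the complex of the two partners. A second reading gives a barrier of 27.2 kcal/mol at ωB97M-V/def2-TZVP//B3LYP-D3(BJ)/def2-SVP in the gas phase, in electronic energy, above the complex of the two partners.

Where on the stretch does that saddle point stand? The transition state lies at 15% of the stretch of the path in which the bonds change. Does the measure by bond orders call it early or late? Early or late is judged here by the bond orders: on average the four forming and breaking bonds have come 20% of their way at the transition state (early under 40%, late over 60%), which makes it early; the place on the way, in per cent of the stretch, is a second measure. At the saddle point, which has come further, the forming C8-C9 or the breaking N1-C2? At the transition state, C8-C9 is further along than N1-C2.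

Do the four bonds change together or one after the other? Along the path C8-C9 changes before N1-C2, and along the path C2-C4 changes before C8-N5. Where does the change of C8-C9 reach its midpoint, and where that of C8-N5? C8-C9 reaches half of its change at 23% of the stretch of the path in which the bonds change, and C8-N5 reaches half of its change at 69% of that stretch. And the other pair, C2-C4 and N1-C2? C2-C4 reaches half of its change at 32% of that stretch, and N1-C2 reaches half of its change at 71% of that stretch. As for the profile, the path runs in two stages through a single transition state, with no minimum between them.

What remains of C8-N5 and N1-C2 further down, and how do C8-C9 and C2-C4 stand there? 76% into the stretch of the path in which the bonds change, the electronic energy at B3LYP-D3(BJ)/def2-SVP in the gas phase stands at 22.5 kcal/mol below the complex of the two partners; C8-C9 is 1.47 Å long (bond order 1.10), C2-C4 is 1.48 Å long (1.08), C8-N5 is 1.80 Å long (0.57), N1-C2 is 1.74 Å long (0.62). The path goes on beyond the point at 76% of that stretch: the energy there is still 73.9 kcal/mol above the minimum at the product end of the path. The calculation finds a reaction energy of -96.4 kcal/mol at B3LYP-D3(BJ)/def2-SVP in the gas phase, in electronic energy, between the minima at the two ends of the path.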